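Which bonds change in this step, and how far does its barrier depend on the kind of calculation?

Start with the groups on the reacting atoms, as drawn: `Cl[B-:7](Cl)([CH2:9][CH:6]=[CH2:1])[N+:8](C1CC1)=[CH2:2]>>Cl[B:7](Cl)[N:8](C1CC1)[CH2:2][CH2:1][CH:6]=[CH2:9]`. As drawn, from left to right, this step is a transfer of the allyl group from boron to the imine carbon within the adduct of an allylborane with an imine, over a ring of six, giving an aminoborane.

In the reactant, B7 bears a formal negative charge and carries two chlorine atoms, N8, and the allyl group through its methylene carbon C9. N8 bears a formal positive charge, carries the cyclopropyl group, and is double-bonded to the methylene carbon C2, the imine carbon. Along the allyl group, C9 is singly bonded to C6, and C6 is double-bonded to the terminal methylene carbon C1.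

C1-C2 forms, joining the terminal carbon of the allyl group to the imine carbon, and C9-B7 breaks. C1-C6 drops to a single bond, C6-C9 rises to a double bond, and N8-C2 drops to a single bond.

The product `[CH2:9]=[CH:6][CH2:1][CH2:2][N:8]([B:7](Cl)Cl)C1CC1` has no formal charge on B7 or N8, and C2 now bears C1 in a chain on N8 that ends with C9 as its terminal methylene carbon.

Geometries from B3LYP-D3(BJ)/def2-SVP; on them electronic energies in the gas phase, barriers from the reactant at its lowest located minimum. Between B3LYP-D3(BJ)/def2-SVP and ωB97M-V/def2-TZVP this step's barrier moves by +2.8 kcal/mol: from 7.7 kcal/mol to 10.5 kcal/mol. The median move among 192 steps of its class computed alike is +3.8 kcal/mol; the middle eight tenths reach from +2.8 kcal/mol to +4.7 kcal/mol: this step lies at the lower edge of that span. For a next step computed alike expect the barrier at ωB97M-V/def2-TZVP within 1.0 kcal/mol of its barrier at B3LYP-D3(BJ)/def2-SVP plus the class's median: eight of ten or more of the counted steps lay inside. With no median added, this step's two barriers, 7.7 kcal/mol and 10.5 kcal/mol, are 2.8 kcal/mol apart; the sum with the median, 11.5 kcal/mol, is 1.0 kcal/mol off, within the allowance. The 192 steps counted include this step.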